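How far along its path does the saddle point of this step lie, and where does that stand among steps of its kind?

Let us begin at the reactant end of the path, before any bond has started to change. Two molecules stand there: the alcohol `Brc1ccc([CH2:4][OH:3])cc1` and the ketone `C1CC[C:7](=[O:2])C1`. Read across the arrow, the whole reaction is `Brc1ccc([CH2:4][OH:3])cc1.C1CC[C:7](=[O:2])C1>>Brc1ccc([CH:4]=[O:3])cc1.C1CC[CH:7]([OH:2])C1`. As drawn, from left to right, this step is an uncatalysed transfer of two hydrogens from an alcohol to a carbonyl group.

Take the alcohol slowly. A benzene ring carries bromine on one carbon and, para to that carbon, the methylene carbon C4. Four atoms are attached to C4: a ring carbon, the oxygen O3, the hydrogen H4 and a second hydrogen that has no label. O3 is bonded to C4 and to H3, and it carries nothing else.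

Now the ketone, which is cyclopentanone. Its ring has five carbons and bears no substituent apart from the carbonyl oxygen. The carbonyl carbon is C7, double-bonded to O2, and a ring methylene group stands on each side of it. Neither C7 nor O2 carries a hydrogen at this end of the path.

Next, go through the changes one bond at a time. H4 moves from carbon to carbon: H4-C4 breaks and H4-C7 forms. H3 moves from oxygen to oxygen: O3-H3 breaks and H3-O2 forms. That makes two bonds that form and two that break, all in the same step. Two further bonds stay in place and change their order: C4-O3 rises to a double bond, and C7-O2 drops to a single bond.

Finally, look at what stands at the product end. The first product is the aldehyde `[O:3]=[CH:4]c1ccc(Br)cc1`. In it, C4 holds the ring carbon, O3 and the unnamed hydrogen, and the bromine is still on the ring. The second product is cyclopentanol, `[OH:2][CH:7]1CCCC1`. In it, C7 holds the former H4, O2 and its two ring methylene neighbours, and O2 carries the former H3.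

How far a bond has come means the share that it has made of its change in Wiberg bond order between the path's two ends; energies are electronic, at B3LYP-D3(BJ)/def2-SVP, in the gas phase, counted from the complex of the two partners. The barrier comes to 34.0 kcal/mol, the reaction energy to +5.1 kcal/mol. The saddle point has H4-C7 at 1.34 Å (bond order 0.44), H3-O2 at 1.18 Å (bond order 0.46), H4-C4 at 1.33 Å (bond order 0.47) and O3-H3 at 1.21 Å (bond order 0.42). There the four forming and breaking bonds have come 51% of their way on the mean; in its class, 40 steps computed alike, the median is 51% and eight of ten lie between 47% and 54%: this step lies inside that span. Of these steps the half with a reaction energy of +5.8 kcal/mol or under has its saddle points at a median of 50%, the other half at 53%: in this class the bonds have come less far at the saddle points of the less uphill steps; this step is of the less uphill half. Its class beside two others computed alike, in the order of their median reaction energies; each gives that median and the median of how far the bonds have come at the saddle points: 168 steps of the kind a 1,3-dipolar cycloaddition of a nitrile ylide to an alkene: -61.8 kcal/mol, 23%; 32 steps of the kind a 1,3-shift of boron from carbon to oxygen in an alpha-boryl ketone: -14.0 kcal/mol, 52%; this step's own class, 40 steps: +5.8 kcal/mol, 51%. A next step of this step's class has 4 points to allow for around the class's median: eight of ten or more of its steps keep within that; less far the less uphill that next step is. At the more reliable ωB97M-V/def2-TZVP the median reaction energy for the 1,3-dipolar cycloaddition of a nitrile ylide to an alkene would be about -70 kcal/mol in place of -61.8 kcal/mol.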